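The forecaster could see the drawn structures, the list of bonds that change and the setting of the calculation; it could see no length, no bond order and no energy. The reactants are the amide `C[C:2](N)=[O:1]` and the allylic amine `C=[CH:7][CH:6](C)[NH2:9]`. The products are the imine `[H]/[N:9]=[CH:6]/C` and the amino alcohol `C=[CH:7][C:2](C)(N)[OH:1]`. Between the two sides C7-C2 forms and H9-O1 forms, while C6-C7 breaks and N9-H9 breaks. The six reacting atoms O1, C2, C7, C6, N9 and H9 form a ring of six at the transition state.

The forecaster reasoned that the alkene could give no help to the vinyl carbon that changes partners. It thought a strong carbon-carbon single bond would have to be cut outright. The forecaster judged the amide carbon to be a poor place for a carbon group to attach, and it expected the stabilisation from the amino group to be gone in the product. The forecaster concluded that trading the carbonyl double bond for an imine double bond should cost energy. From these points it expected a very high barrier. The forecaster argued that a step costing energy should have a product-like transition state. It expected the oxygen to turn basic as the vinyl carbon attacks, so that the amine hydrogen should be pulled well away from nitrogen and should lie closer to oxygen. It also expected the new carbon-carbon bond to be fairly short for a bond in the making.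

The energies are electronic energies at B3LYP-D3/TZVP in the gas phase, each side as the set optimised it, each molecule on its own: the energies and the saddle point come from the RGD1 data set, which assigned the saddle point to this reaction with a trained classifier and reports no path followed from it at a DFT level. Ours are the bond orders (Wiberg, IAO basis) and the IAO charges, at B3LYP-D3(BJ)/def2-SVP on the set's geometries.

The new carbon-carbon bond comes up to begin with, and the optimised saddle point has C7-C2 measuring 2.01 Å at the transition state. On that distance, the forecast of 1.85 Å for C7-C2 came out 0.16 Å too short. The bond that gives up the vinyl group shows C6-C7 measuring 2.32 Å. Next is the hydrogen, where the same structure has N9-H9 measuring 1.11 Å and H9-O1 measuring 1.45 Å. The forecast of 1.45 Å for N9-H9 came out 0.34 Å too long.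

The bond orders say how far each bond has changed. For the two carbon-carbon bonds, C7-C2 has made 52% of its change in bond order, and C6-C7 has made 71% of its change in bond order. For the two bonds to hydrogen, N9-H9 has made 30% of its change in bond order, and H9-O1 has made 28% of its change in bond order. Setting carbon against hydrogen: C7-C2 is further along than N9-H9 at the transition state, and C6-C7 is further along than H9-O1 at the transition state. Over the whole set, the four forming and breaking bonds have made 45% of their change in bond order on average at the transition state. As to the look of the saddle point, the blind forecast that the transition state would be late does not hold: the saddle point is central.

Now the energies. The balance between the two sides is a reaction energy that comes to 25.2 kcal/mol. The back reaction faces a reverse barrier of 43.7 kcal/mol above the separate products. In the forward direction the calculation finds a barrier of 68.9 kcal/mol above the separate reactants. Against that number, the blind forecast of 75.0 kcal/mol for the barrier came out 6.1 kcal/mol too high.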